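On seeing `C[Se@:7](=[O:1])[C:8](C)(C)[CH2:9]Cc1ccco1>>C[Se:7][OH:1].C[C:8](C)=[CH:9]Cc1ccco1`, the forecaster thought of the oxygen O1 reaching over to H9 on C9 as C8-Se7 loosened.

As drawn, from left to right, this step is a selenoxide syn elimination.

What can be read off the drawing needs no calculation. Se7 carries a methyl group, the doubly bonded O1 and C8. C8 carries two methyl groups and C9. C9 carries H9 and a methylene group that leads to the furan ring. On the right the former H9 stands on O1, Se7 has parted from C8, Se7-O1 drops to a single bond, and C9-C8 rises to a double bond. One bond forms, H9-O1, and two break, H9-C9 and C8-Se7.

What has to be decided from these structures alone? Three things: the height of the barrier, the two distances around H9 at the top, and the place of the transition state along the path. The forecaster reasoned that no ions would form and that no outside base would be needed. It argued that the chain would hold O1 close to H9. It reasoned that the tertiary centre C8 would bear developing positive character as its bond to Se7 stretched. The forecaster judged that the polarised selenium-oxygen bond would make O1 basic and the proton transfer easy. From these points the forecaster inferred a figure for the barrier. The forecaster expected the hydrogen transfer to be the most advanced motion of the three. H9 should lie a little closer to O1 than the midpoint would suggest. It guessed one length for H9-C9 and one for H9-O1 on that picture. It reasoned that an exothermic step with a lagging carbon-selenium cleavage would have an early transition state.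

Each of these claims needs a number. Is there a true saddle point between the two ends? The optimised structure has a single imaginary frequency of 816i cm-1.

Before any height can be named, its terms have to be fixed: unless something else is named, barriers are counted from the minimum at the reactant end of the path and given in electronic energy, in the gas phase, at ωB97M-V/def2-TZVP//B3LYP-D3(BJ)/def2-SVP. How high is the pass? The calculation gives a 22.2 kcal/mol barrier at ωB97M-V/def2-TZVP//B3LYP-D3(BJ)/def2-SVP in the gas phase, in electronic energy, above the minimum at the reactant end of the path. The blind forecast of 18.0 kcal/mol for the barrier in electronic energy above the minimum at the reactant end of the path at ωB97M-V/def2-TZVP//B3LYP-D3(BJ)/def2-SVP in the gas phase came out 4.2 kcal/mol too low. And what of the step as a whole? For that the calculation has a reaction energy of -8.0 kcal/mol at ωB97M-V/def2-TZVP//B3LYP-D3(BJ)/def2-SVP in the gas phase, in electronic energy, between the minima at the two ends of the path.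

Now the distances, starting with the bond that H9 leaves. The path opens with H9-C9 measuring 1.11 Å at the reactant end of the path and goes on to H9-C9 measuring 1.28 Å at the transition state. The forecast of 1.36 Å for H9-C9 came out 0.08 Å too long, which counts as a hit. What stands on the other side of the hydrogen? The optimised structure has H9-O1 measuring 1.34 Å. The forecast of 1.28 Å for H9-O1 came out 0.06 Å too short, which counts as a hit. Even so, the guess that H9 would lie closer to O1 does not hold: it lies a little closer to C9. The bond to selenium still has to be asked about. Its record begins with C8-Se7 measuring 2.06 Å at the reactant end of the path and continues to C8-Se7 measuring 2.57 Å at the transition state. How are these atoms arranged around the central bond? The geometry gives an angle H9-C9-C8-Se7 of 9° at the transition state.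

Distances alone say little about bonding, and a measure has to be agreed on: by bond order is meant the Wiberg bond order in the IAO basis, by charge the IAO charge, at B3LYP-D3(BJ)/def2-SVP. What does the moving hydrogen carry? The path opens with H9 with a charge of 0.15 e at the reactant end of the path and goes on to H9 with a charge of 0.22 e at the transition state. The carbon it leaves runs from C9 with a charge of -0.24 e at the reactant end of the path to C9 with a charge of -0.28 e at the transition state.

What remains of the bonds at the top? The calculation has an H9-C9 bond order of 0.53 and an H9-O1 bond order of 0.36. Beside them stand a C8-Se7 bond order of 0.40 and a C9-C8 bond order of 1.27.

Which motions make up the crossing itself? H9-O1 makes up 56% of the stretching of the three forming and breaking bonds in the imaginary mode. H9-C9 makes up 43% of the stretching of the three forming and breaking bonds in the imaginary mode. C8-Se7 makes up 1% of the stretching of the three forming and breaking bonds in the imaginary mode. Does the path break into parts? Along the path the bonds change in one stage, and along the path H9-C9 and H9-O1 change together.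

The last question is where on the path this structure stands, and that asks for each bond in turn. H9-O1 has covered 42% of the way to its product bond order at the transition state. H9-C9 has covered 44% of the way to its product bond order. C8-Se7 has covered 50% of the way to its product bond order. By this measure the guess that the hydrogen transfer would be the most advanced motion does not hold: C8-Se7 is furthest along. H9-C9 and H9-O1 are about equally far along at the transition state. The three forming and breaking bonds have made 45% of their change in bond order on average at the transition state, with a synchronicity of 0.95 at the transition state. The blind forecast that the transition state would be early does not hold: this is a central transition state.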